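Let me begin with what is drawn: `Cc1cn([C@H]2CC[C@](CO)([C:9]#[CH:3])O2)c(=O)[nH]c1=O.C1CCC([N:6]=[N+:7]=[N-:8])CC1>>Cc1cn([C@H]2CC[C@](CO)([c:9]3[cH:3][n:6](C4CCCCC4)[n:7][n:8]3)O2)c(=O)[nH]c1=O`.

On the left stand two molecules, the substrate and the cyclohexyl azide. The substrate carries a terminal alkyne. C3 is its outer carbon and bears the one hydrogen. C9 is the inner alkyne carbon. It is joined to a ring carbon that also bears the hydroxymethyl group and the ring oxygen. That ring has five atoms, four carbons and one oxygen. In the azide, N6 is the nitrogen on the cyclohexyl ring, N7 is the middle nitrogen, and N8 is the unsubstituted end. On the right, C3-N6 is a new bond and C9-N8 is a new bond. Those are the bonds I watch. In the product the cyclohexyl ring is on N6 and C9 bears the oxygen-containing ring.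

The drawing shows a cycloaddition of an azide to a terminal alkyne that gives the 1,4-triazole.

I take the forecast before any number. The forecaster saw the drawings, the changing bonds, the method and what was asked, but no number. The forecaster reasoned that neither partner was strongly activated. It argued that the barrier would come mainly from bending the azide and the alkyne out of their linear shapes. The forecaster judged that this barrier should sit close to that of the simplest alkyl azide and alkyne pairs. It expected contact between the cyclohexyl ring and the substrate to lower the electronic barrier slightly. The forecaster thought that the fully substituted carbon beside C9 would push the other way by a smaller amount. The forecaster concluded with one value for the barrier.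

The forecaster reasoned that the terminal carbon C3 was unhindered and that N6 could approach it closely. It thought that C9, being beside a fully substituted carbon, would hold N8 somewhat farther out. The forecaster expected C3-N6 to be slightly shorter than C9-N8.

Now I turn to the calculation. The energies and coordinates were produced by a neural network potential named OrbMol v2. The potential stands in for ωB97M-V/def2-TZVPD. A small network taught on like steps at the potential's target DFT level corrected geometries and energies alike. For what comes next, barriers are counted from the isolated molecules, as gas-phase electronic energy.

How high is the climb? The step faces an 18.1 kcal/mol barrier. The blind guess of 19.0 kcal/mol for the barrier came out 0.9 kcal/mol too high. Next comes a -77.6 kcal/mol reaction energy, between the isolated, relaxed molecules of both sides. The barrier rests on one starting conformer.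

Now I look at the structure of the saddle point. For what follows, GFN2-xTB gave the Wiberg bond orders and the charges. I begin with the new bonds. The saddle point carries a bond order of 0.25 for C3-N6 in the transition state and a bond order of 0.26 for C9-N8. The alkyne link shows a bond order of 2.60 for C3-C9. The azide shows a bond order of 1.50 for N6-N7 and a bond order of 2.06 for N7-N8.

For scale, I look across to the right-hand side of the drawing. There I note C3-N6 at 1.35 Å at the product end of the path and C9-N8 at 1.36 Å at the path's product end.

Back at the transition state, I take the distances one at a time. I read C3-N6 at 2.15 Å in the transition structure. The guess of 2.14 Å for C3-N6 came out 0.01 Å too short. The partner bond comes next, with a C9-N8 distance of 2.15 Å in the transition state. The guess of 2.20 Å for C9-N8 was 0.05 Å too long.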